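As drawn, `C[C:9](C)=[CH:8]N.C[CH2:3][CH:2]=O>>C[C:9](C)([CH:8](N)[CH:2]=O)[CH2:3]C` joins two open-chain molecules, and the groups at each reacting atom can be read off them directly. By its class are meant the steps of two public data sets, computed anew, that share its pattern of bonds formed, broken and changed in order between the same elements. In `C[C:9](C)=[CH:8]N` the two carbons of the double bond are C9 and C8. C9 carries two methyl groups and bears no hydrogen; C8 carries an amino group and one hydrogen, so the nitrogen stands directly on a carbon of the double bond. In `C[CH2:3][CH:2]=O`, which is propanal, C2 is the aldehyde carbon: it bears one hydrogen, a double bond to oxygen and a single bond to C3. C3 is a methylene carbon whose other carbon neighbour is a methyl group, so C3 is the attached end of an ethyl group. The bond that breaks is C3-C2, the one linking that ethyl group to the formyl group of the aldehyde. Two new bonds form, C3-C9 and C2-C8, and C9-C8 drops to a single bond. The carbon-oxygen double bond at C2, the amino group on C8 and the two methyl groups on C9 stand unchanged on both sides of the arrow. At the saddle point the reacting atoms C2, C3, C9 and C8 form a ring of four atoms. In `C[C:9](C)([CH:8](N)[CH:2]=O)[CH2:3]C` C9 now bears an ethyl group beside its two methyl groups, which gives it four carbon neighbours, and C8 bears a formyl group beside its amino group and its hydrogen.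

The geometries come from B3LYP-D3(BJ)/def2-SVP; the barriers, electronic energies in the gas phase, count from the separated molecules. 69.4 kcal/mol at B3LYP/def2-SVP, 60.8 kcal/mol at B3LYP-D3(BJ)/def2-SVP: this step's barrier moves by -8.6 kcal/mol between the two. Its class, 189 steps computed alike, has a median of -7.1 kcal/mol for that change, with eight of ten from -8.6 kcal/mol to -5.6 kcal/mol: this step lies at the lower edge of that span. What to allow for on a next step of this class computed alike: 1.5 kcal/mol around the barrier at B3LYP/def2-SVP with the class's median added, as in eight of ten or more of these steps. On this step itself 69.4 kcal/mol with the median added gives 62.3 kcal/mol, 1.5 kcal/mol from the 60.8 kcal/mol at B3LYP-D3(BJ)/def2-SVP: within that allowance; with nothing added the two barriers lie 8.6 kcal/mol apart; this step is one of the 189 steps counted.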